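In `Fc1ccccc1/[CH:5]=[CH:6]\[CH2:7][O:3][CH:2]=[CH2:8]` an oxygen atom, O3, links a vinyl group (C2 and C8) to an allylic methylene carbon, C7. The alkene next to it, C6 and C5, is drawn cis, and C5 carries a phenyl ring with a fluorine atom in the ortho position. The product `Fc1ccccc1[C@H:5]([CH2:8][CH:2]=[O:3])[CH:6]=[CH2:7]` is an aldehyde in which C5 has become a stereocentre bearing the aryl ring, the chain through C8, and a terminal vinyl group. Reading one structure against the other, C8-C5 forms and O3-C7 breaks. C2-O3 rises to a double bond, as does C7-C6. C8-C2 drops to a single bond, and so does C6-C5. The reacting atoms close a ring of six atoms at the transition state, and its shape is a boat.

The forecaster reasoned that a boat should lie above the alternative chair arrangement of the same six atoms. It reasoned that the aryl group on C5 would cost stabilisation, since conjugation of the alkene with the ring should be lost as the new bond forms. The forecaster judged that the fluorine atom would count for little electronically. It thought that no substituent would offer the donor acceleration that brings such a barrier down, so an ordinary value raised somewhat for the boat was expected. For the reaction energy, the forecaster argued that a carbonyl group gained at the price of a carbon-oxygen single bond should release energy, and that the lost conjugation and the terminal alkene would take some of it back.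

A convention comes before any energy: barriers are counted from the reactant at its lowest located minimum; unless something else is named they are given in electronic energy, in the gas phase, at ωB97M-V/def2-TZVP//B3LYP-D3(BJ)/def2-SVP. For the saddle point the calculation gives a barrier in electronic energy above the reactant at its lowest located minimum at ωB97M-V/def2-TZVP//B3LYP-D3(BJ)/def2-SVP in the gas phase that comes to 40.1 kcal/mol. On this height, the blind forecast of 31.0 kcal/mol for the barrier in electronic energy above the reactant at its lowest located minimum at ωB97M-V/def2-TZVP//B3LYP-D3(BJ)/def2-SVP in the gas phase came out 9.1 kcal/mol too low.

The same saddle point carries other numbers in other kinds of energy. As a first correction, going from electronic energy to electronic energy with zero-point energy at B3LYP-D3(BJ)/def2-SVP in the gas phase lowers the barrier, counted from the reactant at its lowest located minimum, by 2.1 kcal/mol. Thermal terms lead to a barrier in enthalpy above the reactant at its lowest located minimum at ωB97M-V/def2-TZVP//B3LYP-D3(BJ)/def2-SVP in the gas phase that comes to 37.8 kcal/mol. The harmonic treatment yields a barrier in free energy (harmonic, 1 atm) above the reactant at its lowest located minimum at ωB97M-V/def2-TZVP//B3LYP-D3(BJ)/def2-SVP in the gas phase that comes to 39.0 kcal/mol. With the low modes damped, the result is a barrier in free energy (low modes after Grimme, 1 atm) above the reactant at its lowest located minimum at ωB97M-V/def2-TZVP//B3LYP-D3(BJ)/def2-SVP in the gas phase that comes to 38.6 kcal/mol. The standard state of a free energy for a dissolved species is a fixed reference concentration of one mole per litre in place of a reference pressure. Referred to that state, the step has a barrier in free energy (low modes after Grimme, 1 M) above the reactant at its lowest located minimum at ωB97M-V/def2-TZVP//B3LYP-D3(BJ)/def2-SVP in the gas phase that comes to 38.6 kcal/mol.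

The starting point of the count is a choice as well. Following the path back from the saddle point ends in a minimum of its own, which gives a barrier in electronic energy above the minimum at the reactant end of the path at ωB97M-V/def2-TZVP//B3LYP-D3(BJ)/def2-SVP in the gas phase that comes to 39.8 kcal/mol.

Across the whole step the two sides are separated by a reaction energy of -15.7 kcal/mol in electronic energy between the separate, relaxed molecules of the two sides at ωB97M-V/def2-TZVP//B3LYP-D3(BJ)/def2-SVP in the gas phase. The blind forecast of -15.0 kcal/mol for the reaction energy in electronic energy between the separate, relaxed molecules of the two sides at ωB97M-V/def2-TZVP//B3LYP-D3(BJ)/def2-SVP in the gas phase came out 0.7 kcal/mol too high, which counts as a hit.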